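Look at the reaction as drawn, and ask which groups sit on or next to the reacting atoms: `O=c1o[cH:7][cH:5][cH:9][cH:6]1.O=C1C[C:2](=[CH2:8])C(=O)O1>>O=C1C[C@@:2]2(C(=O)O1)[C@H:6]1C(=O)O[C@H:7]([CH:5]=[CH:9]1)[CH2:8]2`. The step drawn here, read from left to right, is a Diels-Alder reaction of a 2-pyrone with an alkene.

Take the pyrone, `O=c1o[cH:7][cH:5][cH:9][cH:6]1`. Its ring has six atoms: a carbonyl carbon, the ring oxygen, and the four carbons C7, C5, C9 and C6. What sits at the two ends of that carbon chain? C7 carries a hydrogen and is bonded to the ring oxygen. C6 carries a hydrogen and is bonded to the carbonyl carbon of the lactone. As drawn, C5-C7 and C6-C9 are the double bonds of the chain, and C9-C5 is the single bond between them.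

Now the alkene, `O=C1C[C:2](=[CH2:8])C(=O)O1`. It is a cyclic anhydride with a ring of five atoms: two carbonyl carbons joined through the ring oxygen, a ring methylene, and C2. C2 carries no hydrogen; it is bonded to one carbonyl carbon and to the ring methylene. Outside the ring it has its double bond to C8, a methylene end with two hydrogens.

Which bonds change? C6-C2 forms, joining the carbon next to the lactone carbonyl to the ring carbon of the anhydride. C7-C8 forms, joining the carbon next to the ring oxygen to the methylene end. C2-C8 drops to a single bond, C6-C9 drops to a single bond, and C5-C7 drops to a single bond, while C9-C5 rises to a double bond.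

What is new in the product, `O=C1C[C@@:2]2([CH2:8][C@H:7]3[CH:5]=[CH:9][C@@H:6]2C(=O)O3)C(=O)O1`? A six-membered ring of carbons, spanned between C6 and C7 by the lactone's carbonyl carbon and oxygen. C2 now bears four carbons and belongs to both this ring and the anhydride ring.

Geometries from B3LYP-D3(BJ)/def2-SVP; on them electronic energies in the gas phase, barriers from the separated molecules. 16.0 kcal/mol at M06-2X/def2-TZVP, 16.2 kcal/mol at ωB97M-V/def2-TZVP: this step's barrier moves by +0.2 kcal/mol between the two. For that change the class's median is 0.0 kcal/mol over 31 steps computed alike; eight of ten lie between -0.4 kcal/mol and +0.5 kcal/mol; this step lies inside that span. A small median move, 0.0 kcal/mol: on a next step of this class computed alike allow for 0.5 kcal/mol around the barrier at M06-2X/def2-TZVP with the median added: so near the sum came to the barrier at ωB97M-V/def2-TZVP in eight of ten or more of these steps. Held against this step: the sum, 16.0 kcal/mol, lies 0.2 kcal/mol from the barrier at ωB97M-V/def2-TZVP, 16.2 kcal/mol: inside the allowance.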